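`CC(C)O/[C:8](=[CH:1]/[C:3](C)=[O:7])[CH3:9]`

One bond has to form, H9-O7, and one has to break, H9-C9. The reaction as drawn is `CC(C)O/[C:8](=[CH:1]/[C:3](C)=[O:7])[CH3:9]>>CC(C)O[C:8](/[CH:1]=[C:3](/C)[OH:7])=[CH2:9]`. H9 starts on C9, the methyl carbon attached to C8. C8 also carries the isopropyl ether oxygen and is double-bonded to C1, and C1 is joined to C3, whose carbonyl oxygen is O7. These five atoms, C9, C8, C1, C3 and O7, form a chain, and H9 leaves one end of it for the other. The bonds between them have to change as well: C9-C8 rises to a double bond, C1-C3 rises to a double bond, C8-C1 drops to a single bond and C3-O7 drops to a single bond. O7 ends as a hydroxyl oxygen on C3, and C9 as a terminal methylene carbon. The step drawn here, read from left to right, is a [1,5] sigmatropic shift of hydrogen from a methyl group, cis to the carbonyl group, to the oxygen of an enone or enal, giving a dienol.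

The saddle point and the minima on both sides were optimised at B3LYP-D3(BJ)/def2-SVP; each other level below is a single point on those geometries. How high is the barrier to this shift of H9, and how far does that number differ from level to level? What reaction energy goes with it at each level?

Energies are given in electronic energy at B3LYP-D3(BJ)/def2-SVP in the gas phase, unless something else is named, and a barrier is counted from the reactant at its lowest located minimum. For this shift of H9, the calculation finds a barrier of 26.9 kcal/mol in electronic energy above the reactant at its lowest located minimum at B3LYP-D3(BJ)/def2-SVP in the gas phase. A single point on the same structures yields a barrier of 30.5 kcal/mol in electronic energy above the reactant at its lowest located minimum at B3LYP-D3(BJ)/6-31G(d)//B3LYP-D3(BJ)/def2-SVP in the gas phase. Next comes a barrier of 29.7 kcal/mol in electronic energy above the reactant at its lowest located minimum at M06-2X/6-311+G(d,p)//B3LYP-D3(BJ)/def2-SVP in the gas phase. The remaining single point gives a barrier of 29.3 kcal/mol in electronic energy above the reactant at its lowest located minimum at M06-2X/def2-TZVP//B3LYP-D3(BJ)/def2-SVP in the gas phase.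

Now the two ends of the step. Between the reactant and the dienol lies a 9.1 kcal/mol reaction energy in electronic energy between the separate, relaxed molecules of the two sides at B3LYP-D3(BJ)/def2-SVP in the gas phase. The single points bring a 13.9 kcal/mol reaction energy in electronic energy between the separate, relaxed molecules of the two sides at B3LYP-D3(BJ)/6-31G(d)//B3LYP-D3(BJ)/def2-SVP in the gas phase. Next comes an 8.1 kcal/mol reaction energy in electronic energy between the separate, relaxed molecules of the two sides at M06-2X/6-311+G(d,p)//B3LYP-D3(BJ)/def2-SVP in the gas phase, and then an 8.1 kcal/mol reaction energy in electronic energy between the separate, relaxed molecules of the two sides at M06-2X/def2-TZVP//B3LYP-D3(BJ)/def2-SVP in the gas phase.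

Each barrier can now be set against the one from the level of the geometries. In electronic energy in the gas phase, the change from B3LYP-D3(BJ)/def2-SVP to B3LYP-D3(BJ)/6-31G(d)//B3LYP-D3(BJ)/def2-SVP raises the barrier, counted from the reactant at its lowest located minimum, by 3.6 kcal/mol. Next, in electronic energy in the gas phase, the change from B3LYP-D3(BJ)/def2-SVP to M06-2X/6-311+G(d,p)//B3LYP-D3(BJ)/def2-SVP raises the barrier, counted from the reactant at its lowest located minimum, by 2.8 kcal/mol. Finally, in electronic energy in the gas phase, the change from B3LYP-D3(BJ)/def2-SVP to M06-2X/def2-TZVP//B3LYP-D3(BJ)/def2-SVP raises the barrier, counted from the reactant at its lowest located minimum, by 2.4 kcal/mol.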